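`C/[N:9]=[C:2](\C(F)(F)F)[O:3][c:5]1ccc(-c2ccco2)cc1`

Groups first, as drawn. C2 carries a trifluoromethyl group, N9 carries a methyl group, and C5 is a carbon of a benzene ring. The ring carbons on either side of C5 bear hydrogen atoms, and the ring position opposite C5 carries a furan ring, attached through the furan carbon next to the furan oxygen. The labelled step: `C/[N:9]=[C:2](\C(F)(F)F)[O:3][c:5]1ccc(-c2ccco2)cc1>>C[N:9]([C:2](C(F)(F)F)=[O:3])[c:5]1ccc(-c2ccco2)cc1`. As drawn, from left to right, this step is a Chapman rearrangement.

The reactant `C/[N:9]=[C:2](/[O:3][c:5]1ccc(-c2ccco2)cc1)C(F)(F)F` is an aryl imidate, neutral, with no formal charges anywhere. C2 has three neighbours: N9 through a double bond, O3 through a single bond, and the carbon of the trifluoromethyl group. O3 is the bridge between C2 and the benzene ring, with C5 as its ring partner. N9 has two neighbours, C2 and the methyl carbon, so the nitrogen has room for one more single bond once its double bond to C2 is gone.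

The aryl group changes partner, from oxygen to nitrogen, and C5 is the carbon at the centre of that exchange: C5-O3 breaks and C5-N9 forms. Within the remaining three-atom chain, O3-C2 rises to a double bond and C2-N9 drops to a single bond. The methyl group, the trifluoromethyl group and the furan ring stay on the atoms that carry them in the reactant. The product `C[N:9]([C:2](=[O:3])C(F)(F)F)[c:5]1ccc(-c2ccco2)cc1` is a trifluoroacetamide: N9 now bears three carbon groups, namely methyl, the acyl carbon C2 and the ring carbon C5, and O3 is a carbonyl oxygen on C2.

Counted from the reactant at its lowest located minimum: electronic energies, gas phase, geometries from B3LYP-D3(BJ)/def2-SVP throughout. -1.8 kcal/mol: by so much this step's barrier moves from B3LYP-D3(BJ)/def2-SVP, 43.8 kcal/mol, to B3LYP-D3(BJ)/def2-TZVP, 42.0 kcal/mol. Over 102 steps of the class, computed alike, that change has a median of -0.5 kcal/mol; its middle eight tenths run from -1.8 kcal/mol to +0.1 kcal/mol: this step lies at the lower edge of that span. The class's median move, -0.5 kcal/mol, is small: what counts on a next step of this class computed alike is the allowance: the barrier at B3LYP-D3(BJ)/def2-SVP with the median added came within 1.3 kcal/mol of the barrier at B3LYP-D3(BJ)/def2-TZVP in eight of ten or more of these steps. For this step too the sum came within the allowance: 43.3 kcal/mol, 1.3 kcal/mol from its barrier at B3LYP-D3(BJ)/def2-TZVP.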